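In the step `COC(=O)[N:5]=[N+:6]=[N-:8].C[C:2]#[C:7]c1cccnc1>>COC(=O)[n:5]1[n:6][n:8][c:7](-c2cccnc2)[c:2]1C`, two molecules meet. On the azide, N5 carries the ester group, a methoxycarbonyl unit joined through its carbonyl carbon. N8 stands at the other end of the three-nitrogen chain and carries no substituent, and N6 sits between the two. The two carbons of the alkyne differ as well: C2 carries a methyl group and C7 carries a pyridine ring. The new bonds are N5-C2 and N8-C7. The product `COC(=O)[n:5]1[n:6][n:8][c:7](-c2cccnc2)[c:2]1C` holds a ring of five atoms, three nitrogens and two carbons. In that ring the ester group remains on N5, with C2 as its neighbour, and the methyl group remains on C2. The pyridine ring remains on C7, which is now joined to N8.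

As drawn, from left to right, this step is a 1,3-dipolar cycloaddition of an azide to an alkyne.

How high, then, is the barrier of this step? Its saddle point is a single structure, yet its height can be quoted as several different numbers, all of them correct. What figure belongs to the reference convention, and how far does that figure move when the geometries stay the same and the energies come from other levels? The convention needs its terms spelled out: unless something else is named, an energy here is an electronic energy at ωB97M-V/def2-TZVP on geometries from B3LYP-D3(BJ)/def2-SVP in the gas phase and a barrier is counted from the separated molecules. For the saddle point of this azide and alkyne pair, the calculation gives a 22.0 kcal/mol barrier above the separated molecules, in electronic energy at ωB97M-V/def2-TZVP//B3LYP-D3(BJ)/def2-SVP in the gas phase.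

The same structures can now be carried through the other levels. On the geometries optimised at B3LYP-D3(BJ)/def2-SVP, the saddle point's and those of the minima on both sides, the barrier in electronic energy above the separated molecules in the gas phase comes to 15.3 kcal/mol at B3LYP-D3(BJ)/def2-SVP, 19.3 kcal/mol at B3LYP-D3(BJ)/def2-TZVP, 24.4 kcal/mol at ωB97X-D/def2-TZVP and 22.0 kcal/mol at ωB97M-V/def2-TZVP. Two of these figures can also be set directly against the level that produced the geometries. From B3LYP-D3(BJ)/def2-SVP to B3LYP-D3(BJ)/def2-TZVP//B3LYP-D3(BJ)/def2-SVP the barrier, counted from the separated molecules, rises by 4.0 kcal/mol; both barriers are in electronic energy in the gas phase. From B3LYP-D3(BJ)/def2-SVP to ωB97X-D/def2-TZVP//B3LYP-D3(BJ)/def2-SVP the barrier, counted from the separated molecules, rises by 9.1 kcal/mol; both barriers are in electronic energy in the gas phase. What stands here is one saddle point at several levels, and the choice among them stays open.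

Where does the step lead? The path ends with a reaction energy of -57.2 kcal/mol between the minima at the two ends of the path, in electronic energy at B3LYP-D3(BJ)/def2-SVP in the gas phase. The calculation also finds a reaction energy of -60.1 kcal/mol between the minima at the two ends of the path, in electronic energy at ωB97M-V/def2-TZVP//B3LYP-D3(BJ)/def2-SVP in the gas phase.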